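A: Read the groups off the left side of `CO[C@@H:2]1[C:9](=O)[CH:6]=[C:7]1c1ccccc1F>>CO/[CH:2]=[C:7](/c1ccccc1F)[CH:6]=[C:9]=O`: the methoxy group and one hydrogen sit on C2, the fluorophenyl group sits on C7 with its fluorine ortho to that attachment, one hydrogen sits on C6, and C9 is the ketone carbon.

B: And the ring that holds them?

A: C2 is bonded to C9 and to C7, C9 is bonded to C6, and C6 is joined to C7 by the ring's double bond, so the ring has four members, all of them carbon. It is a cyclobutenone, with the methoxy-bearing C2 right next to the ketone carbon.

B: Now the right side. Which ring bond is gone?

A: C2 and C9 share no bond there, so C9-C2 breaks. What remains is an open chain that runs from C2 through C7 and C6 to C9.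

B: What do the two ends of that chain look like?

A: At one end C9 still holds its oxygen, and C9-C6 rises to a double bond, so C9 carries two double bonds and this end is a ketene. At the other end C7-C2 rises to a double bond. Between the two, C6-C7 drops to a single bond.

B: So one bond breaks, no new bond forms between separate atoms, and three bonds change order. What happens to the substituents?

A: Each stays where it was: the methoxy group on C2, the fluorophenyl group on C7. C2 is a stereocentre on the left. On the right it holds the methoxy group, one hydrogen and the double bond to C7, so that tetrahedral centre is gone.

B: And the height of the saddle point between these two drawn structures?

A: Each number in a solvent rests on single points at the gas-phase geometries, in electronic energy at B3LYP-D3(BJ)/def2-SVP, and is set against the gas phase; the barrier is counted from the minimum at the reactant end of the path; up to 0.5 kcal/mol counts as about the same. For this ring opening the calculation finds a barrier of 34.5 kcal/mol in the gas phase.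

B: In acetonitrile the conductor-like model raises the barrier by 1.0 kcal/mol and SMD raises it by 1.2 kcal/mol.

A: In toluene the conductor-like model raises the barrier by 0.6 kcal/mol and SMD raises it by 0.9 kcal/mol.

B: Between the two solvents in the conductor-like model the barrier differs by 0.4 kcal/mol, which counts as about the same.

A: By charge is meant the IAO charge. The labelled atoms are C2, C6, C7 and C9, the ring carbons of the reactant as drawn: C9-C2 breaks, C9-C6 rises to a double bond, C7-C2 rises to a double bond, and C6-C7 drops to a single bond.

B: Signs aside, the labelled atoms bear about as much charge at the transition state as at the reactant end of the path. Take 100 steps computed alike whose labelled atoms bear about as much charge, signs aside, at the transition state: acetonitrile in the conductor-like model lowers the barrier in 54 of them, leaves it about the same in 33 and raises it in 13; this step is among the 13 with the higher barrier; in SMD acetonitrile raises this step's barrier.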